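What barrier and what reaction energy does the step `[CH:2]#[N+:1][S-:8].C[C:6](C)=[N:4]C(F)(F)F>>C[C:6]1(C)[CH:2]=[N:1][S:8][N:4]1C(F)(F)F` have at each of the levels of theory applied to it?

In `[CH:2]#[N+:1][S-:8]`, C2 carries one hydrogen and a triple bond to N1, and N1 carries S8; N1 bears the formal positive charge and S8 the formal negative one. In `C[C:6](C)=[N:4]C(F)(F)F`, C6 carries two methyl groups and a double bond to N4, and N4 carries the trifluoromethyl group. Two new bonds must form, C2-C6 and S8-N4. C6-N4 drops to a single bond. C2-N1 is drawn triple on the left and double on the right. The product `CC1(C)C=NSN1C(F)(F)F` is a five-membered ring. The step drawn here, read from left to right, is a 1,3-dipolar cycloaddition of a nitrile sulfide to an imine. This way round is computed here as a rival to the other one; whether partners of these two kinds take it in an experiment is not said here.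

The saddle point and the minima on both sides were optimised at B3LYP-D3(BJ)/def2-SVP, and every other level is a single point on those geometries. How high is the barrier at each level? What reaction energy belongs to each? How far does each single point stand from the geometry's own level?

Barriers are counted from the separated molecules; unless something else is named they are given in electronic energy, in the gas phase, at B3LYP-D3(BJ)/def2-SVP. On the geometries optimised at B3LYP-D3(BJ)/def2-SVP, the saddle point's and those of the minima on both sides, the barrier in electronic energy above the separated molecules in the gas phase comes to 11.2 kcal/mol at B3LYP-D3(BJ)/def2-SVP, 19.5 kcal/mol at B3LYP/6-31G(d), 14.8 kcal/mol at B3LYP-D3(BJ)/def2-TZVP, 18.0 kcal/mol at M06-2X/def2-TZVP and 19.4 kcal/mol at ωB97X-D/def2-TZVP.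

The reaction energies come next, in the same order of levels. The calculation assigns the step a reaction energy of -26.5 kcal/mol in electronic energy between the separate, relaxed molecules of the two sides at B3LYP-D3(BJ)/def2-SVP in the gas phase. Beside it stands a reaction energy of -18.6 kcal/mol in electronic energy between the separate, relaxed molecules of the two sides at B3LYP/6-31G(d)//B3LYP-D3(BJ)/def2-SVP in the gas phase. Next comes a reaction energy of -23.5 kcal/mol in electronic energy between the separate, relaxed molecules of the two sides at B3LYP-D3(BJ)/def2-TZVP//B3LYP-D3(BJ)/def2-SVP in the gas phase. The series continues with a reaction energy of -30.0 kcal/mol in electronic energy between the separate, relaxed molecules of the two sides at M06-2X/def2-TZVP//B3LYP-D3(BJ)/def2-SVP in the gas phase. It closes with a reaction energy of -29.6 kcal/mol in electronic energy between the separate, relaxed molecules of the two sides at ωB97X-D/def2-TZVP//B3LYP-D3(BJ)/def2-SVP in the gas phase.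

That leaves the shifts of the barrier, again level by level. For the first single point, in electronic energy in the gas phase, the change from B3LYP-D3(BJ)/def2-SVP to B3LYP/6-31G(d)//B3LYP-D3(BJ)/def2-SVP raises the barrier, counted from the separated molecules, by 8.3 kcal/mol. For the second, in electronic energy in the gas phase, the change from B3LYP-D3(BJ)/def2-SVP to B3LYP-D3(BJ)/def2-TZVP//B3LYP-D3(BJ)/def2-SVP raises the barrier, counted from the separated molecules, by 3.6 kcal/mol. For the third, in electronic energy in the gas phase, the change from B3LYP-D3(BJ)/def2-SVP to M06-2X/def2-TZVP//B3LYP-D3(BJ)/def2-SVP raises the barrier, counted from the separated molecules, by 6.8 kcal/mol. For the fourth, in electronic energy in the gas phase, the change from B3LYP-D3(BJ)/def2-SVP to ωB97X-D/def2-TZVP//B3LYP-D3(BJ)/def2-SVP raises the barrier, counted from the separated molecules, by 8.2 kcal/mol.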